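The methyl member: `CC[C:4](=[O:3])/[C:9](C)=[C:2](/C)[O:5][C:8](C)=O>>CC/[C:4]([O:3][C:8](C)=O)=[C:9](\C)[C:2](C)=[O:5]`

The ethoxy member: `CCO/[C:9]([C:4](CC)=[O:3])=[C:2](\C)[O:5][C:8](C)=O>>CCO/[C:9](=[C:4](\CC)[O:3][C:8](C)=O)[C:2](C)=[O:5]`

Read from left to right, both reactions drawn here are of one class: each is a 1,5-shift of an acyl group between the two oxygens of an enol ester of a 1,3-dicarbonyl compound.

What stays the same in both reactions is the acetyl group that travels and the five-atom chain it travels along: O3, C4, C9, C2, O5. Each starting material is an enol acetate that also holds a ketone. C4 is the ketone carbon, carrying O3 and an ethyl group. C2 is the enol carbon, carrying a methyl group and O5, and O5 holds the acetyl group through its carbonyl carbon, C8. C9 joins C4 to C2. In both members the new bond O3-C8 forms and O5-C8 breaks. In the same step C4-C9 rises to a double bond, C2-O5 rises to a double bond, O3-C4 drops to a single bond and C9-C2 drops to a single bond. The one group that differs sits on C9: a methyl group in the methyl member, an ethoxy group, joined through its oxygen, in the ethoxy member. C9 stands next to C4 and C2, one atom removed from O3 and from O5. Each product is again an enol acetate with a ketone: the acetyl group sits on O3, and C2 with O5 is now the carbonyl of a methyl ketone.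

No structure is optimised anew for either level: the geometries are those of B3LYP-D3(BJ)/def2-SVP; gaps of 1.0 kcal/mol or less are left uncalled; the two barriers have the same kind of zero: the reactant at its lowest located minimum; all barriers here are electronic energies in the gas phase.

The barriers at B3LYP/def2-SVP are 12.8 kcal/mol for the methyl member and 15.6 kcal/mol for the ethoxy member, a gap of 2.8 kcal/mol with the methyl member as the lower.

At B3LYP-D3(BJ)/def2-SVP the calculation gives 12.7 kcal/mol for the methyl member and 14.0 kcal/mol for the ethoxy member; the gap is 1.3 kcal/mol, and the lower barrier is the methyl member's.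

The change from B3LYP/def2-SVP to B3LYP-D3(BJ)/def2-SVP moves the methyl member's barrier by -0.1 kcal/mol and the ethoxy member's by -1.6 kcal/mol; the ethoxy member's barrier less the methyl member's makes a gap of +2.8 kcal/mol before the change and of +1.3 kcal/mol after, a move of 1.5 kcal/mol.

Across 311 counted pairs of 235 reactions in this class, barriers move by 0.6 kcal/mol in the median, gaps by 0.2 kcal/mol, each taken without its sign; in eight of ten pairs the gap moves by 1.0 kcal/mol at most; counted over the 179 pairs whose gap is called at B3LYP/def2-SVP: the same order at B3LYP-D3(BJ)/def2-SVP in 159, the other order in none, too close to call in 20; this pair is one of those counted.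

Turning to a further pair of the class, what the gap is at B3LYP/def2-SVP serves as the estimate at B3LYP-D3(BJ)/def2-SVP, and eight of ten stay within 1.0 kcal/mol of that; the barriers themselves move at least twice as far: 0.6 kcal/mol in the median against 0.2 kcal/mol; none of these numbers says how accurate either level is.

Here the gap moves by 1.5 kcal/mol, which is beyond the allowance of 1.0 kcal/mol; the order of the two holds, with the methyl member the lower at B3LYP/def2-SVP as at B3LYP-D3(BJ)/def2-SVP.

How often such an estimate holds was counted on some computed cases of the class; for further cases it may hold less often.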